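Two methyl groups and a para-fluorophenyl ring sit on one carbon, and that carbon is the neighbour of the reacting sulfur in `CC(C)(c1ccc(F)cc1)[S@H+:8][SiH2-:9]>>CC(C)(c1ccc(F)cc1)[S:8][SiH3:9]`. As drawn, from left to right, this step is a shift of a hydrogen from sulfur to silicon in the Lewis adduct of a silylene with a single thiol molecule, the second half of the insertion into the S-H bond, computed in the gas phase. The reactant, `CC(C)([SH+:8][SiH2-:9])c1ccc(F)cc1`, is a neutral molecule with two formal charges on adjacent atoms: S8 carries the positive charge and Si9 the negative one. S8 has three bonds, to the quaternary carbon, to Si9 and to the hydrogen H8. Si9 has three bonds as well, to S8 and to two hydrogens. Two bonds are at stake: S8-H8 breaks, and Si9-H8 forms in the same step. The product, `CC(C)([S:8][SiH3:9])c1ccc(F)cc1`, carries no formal charge on any atom. Its new bond is Si9-H8, so Si9 now bears three hydrogens, and S8 now bears two substituents, the quaternary carbon and Si9. On geometries from B3LYP-D3(BJ)/def2-SVP throughout: electronic energies in the gas phase, with barriers from the reactant at its lowest located minimum. Between B3LYP-D3(BJ)/def2-SVP and B3LYP-D3(BJ)/def2-TZVP this step's barrier moves by +1.1 kcal/mol: from 17.8 kcal/mol to 18.9 kcal/mol. Computed alike, 141 steps of its class show a median move of +1.1 kcal/mol; eight of ten of those steps lie between +0.3 kcal/mol and +1.5 kcal/mol: this step lies inside that span. The barrier at B3LYP-D3(BJ)/def2-TZVP of a next step computed alike is estimated by its barrier at B3LYP-D3(BJ)/def2-SVP with the class's median added, give or take 0.8 kcal/mol: of the steps counted, eight of ten or more bear that out. With no median added, this step's two barriers, 17.8 kcal/mol and 18.9 kcal/mol, are 1.1 kcal/mol apart; once the median is added the distance is 0.0 kcal/mol (the sum: 18.9 kcal/mol): within the allowance. The 141 steps counted include this step.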